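`[CuH:4]<-1(<-[P](C)(C)C)(<-[P](C)(C)C)<-[CH2:2]=[CH:1]1[C@@]1(C)[C@H](C(=C)COC(c2ccc(cc2)Cl)=O)C[C@H](C(=C)C)CC1`

Next to the metal we find a hydride, H4, and a vinyl group held side-on through C1 and C2, and that vinyl group hangs on a ring carbon that also bears a methyl group: `[CuH:4]<-1(<-[P](C)(C)C)(<-[P](C)(C)C)<-[CH2:2]=[CH:1]1[C@@]1(C)[C@H](C(=C)COC(c2ccc(cc2)Cl)=O)C[C@H](C(=C)C)CC1>>[Cu:4]([CH2:2][CH2:1][C@]1([C@H](C(=C)COC(c2ccc(Cl)cc2)=O)C[C@@H](CC1)C(C)=C)C)(<-[P](C)(C)C)<-[P](C)(C)C`. At the start Cu4 carries two trimethylphosphine ligands. We then look at the rest of the cyclohexane ring, which carries an isopropenyl group and a second alkene arm ending in a para-chlorobenzoate ester. What happens here is the shift of a hydride from copper to the inner carbon of a bound alkene. By the drawing, C1-H4 forms, and Cu4-H4 and Cu4-C1 break. We see H4 travel from Cu4 to C1, while Cu4-C2 stays in place from start to finish. In the final form copper carries an alkyl chain through C2, C1 has become a methylene group bearing the former H4, and both phosphines remain on the metal. A neural network potential named OrbMol v2 yielded both energies and geometries; the potential was trained to reproduce ωB97M-V/def2-TZVPD, and geometries and energies carry a correction from a small network, which learned at that level from related steps but from none that leave copper on the end carbon.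

Now we write our open questions on the board. Which end of the vinyl group takes the hydride, and what settles that choice here? The direction of addition was fixed by the drawing and not chosen by the calculation, and the direction with Cu4 on C1 is not part of this account. Does the hydride have other targets in this molecule, given the alkenes on the ring? Whether the hydride would take another group of the molecule first was not examined. Which spin state do we assign to the copper complex? The complex was computed as a singlet throughout.

Next we take the shape, beginning with the bonds on copper. Cu4-H4 is 1.60 Å both in the starting form and at the top of the barrier. Cu4-C1 goes from 2.29 Å in the starting form to 2.14 Å at the top of the barrier. We turn to the alkene that takes the hydride. In the starting form C1-C2 is 1.35 Å, at the top of the barrier 1.41 Å. Then we look at the new bond as it forms. C1-H4 measures 1.72 Å at the top of the barrier. No bond lengths are quoted for the end, as too few were checked.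

Finally we put the energies on the board. Numbers mean gas-phase electronic energy, measured from the first minimum. We read an 8.9 kcal/mol barrier for the hydride shift. The barrier comes from one initial conformer. Counted from the start, the final form is 15.4 kcal/mol lower, and the final form faces a barrier that comes to 24.3 kcal/mol for the way back. Zero-point energy is not part of the electronic energies, and a hydrogen moves in this step.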